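On sight of `C[C:8](=O)[C:3](=O)[N:4]=[C:5](N)N>>C[C:8](=O)[C:5](N)(N)[N:4]=[C:3]=O` the forecaster thought of an acetyl group walking across a nitrogen. What the drawing itself demands is plain. C3-C8 breaks and C5-C8 forms. C3-N4 rises to a double bond and C5-N4 drops to a single bond. C3 keeps its oxygen and ends up as the central carbon of an isocyanate on N4, while C5 ends up bearing two amino groups and the acetyl group.

What would such a shift cost, and what would its saddle point look like? The forecaster pictured a four-membered arrangement of C8, C3, N4 and C5. It reasoned that C8 would act as an electrophilic carbonyl carbon and, mistakenly, that the two amino groups would give C5 nucleophilic character; in fact N4 is the nucleophilic end of the C5-N4 bond and C5 the electrophilic end. The forecaster expected the isocyanate end to assist the departure from C3, so that making and breaking could run together. It argued that a four-centre migration would still be costly, though it should stay below a simple bond homolysis. The product was expected to give up its guanidine-like conjugation and gain only the isocyanate. The forecaster concluded that the transition state would be late. It expected the forming bond to be fairly short there and the breaking bond to be already long, with C8 closer to its destination than to its origin.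

What has to be known first? Does anything stop along the way? The path runs in one stage, through a saddle point with a single imaginary frequency of 1218i cm-1.

How far has the bond under cleavage stretched at that point? The calculation has a C3-C8 distance of 1.55 Å at the reactant end of the path and a C3-C8 distance of 1.79 Å at the transition state. The forecast of 2.15 Å for C3-C8 is 0.36 Å longer than the calculated value. And the bond being made? The optimised path places a C5-C8 distance of 1.57 Å at the product end of the path against a C5-C8 distance of 1.88 Å at the transition state. The forecast of 1.95 Å for C5-C8 is 0.07 Å longer than the calculated value and counts as a hit. Set side by side, C5-C8 at the transition state, 1.88 Å, is longer than C3-C8, 1.79 Å. The forecast that C8 would be closer to its destination than to its origin does not hold.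

Distances alone leave a question open: how much bond do they carry? By bond order is meant the Wiberg bond order in the IAO basis, by charge the IAO charge, at B3LYP-D3(BJ)/def2-SVP. The saddle point has a bond order of 0.46 for C5-C8 at the transition state and a bond order of 0.48 for C3-C8. Around N4 the structure shows a bond order of 1.44 for C3-N4 and a bond order of 1.05 for C5-N4. Measured against the two ends of the path, C5-C8 has covered 52% of the way to its product bond order, and C3-C8 has covered 47% of the way to its product bond order. The two forming and breaking bonds have made 49% of their change in bond order on average. On the position of the saddle point, the blind forecast that the transition state would be late does not hold: the saddle point is central.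

And the charges on the three carbons? C5 carries 0.39 e on C5 at the reactant end of the path and 0.28 e on C5 at the transition state. C8 has 0.34 e on C8 at the reactant end of the path and 0.32 e on C8 at the transition state. C3 shows 0.38 e on C3 at the reactant end of the path and 0.38 e on C3 at the transition state.

Two energies remain to be asked for: that of the step as a whole, and that of the climb. Energies are given in electronic energy at M06-2X/def2-TZVP//B3LYP-D3(BJ)/def2-SVP in the gas phase, unless something else is named, and a barrier is counted from the minimum at the reactant end of the path. The step as a whole comes with a reaction energy of 5.2 kcal/mol in electronic energy between the minima at the two ends of the path at M06-2X/def2-TZVP//B3LYP-D3(BJ)/def2-SVP in the gas phase. The climb comes out as an 84.2 kcal/mol barrier in electronic energy above the minimum at the reactant end of the path at M06-2X/def2-TZVP//B3LYP-D3(BJ)/def2-SVP in the gas phase. The blind forecast of 38.0 kcal/mol for the barrier in electronic energy above the minimum at the reactant end of the path at M06-2X/def2-TZVP//B3LYP-D3(BJ)/def2-SVP in the gas phase lies 46.2 kcal/mol under the calculated value.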